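Which bonds have to be made and broken to get from the left side to the right side of `C/[C:3](=[N:9]\c1cccc(F)c1)[O:5][c:2]1ccccc1>>C[C:3]([N:9](c1cccc(F)c1)[c:2]1ccccc1)=[O:5]`?

C2-N9 has to be made and C2-O5 has to be broken. The step drawn here, read from left to right, is a Chapman rearrangement.

Let us read the left side slowly. The molecule there is an aryl imidate. Its centre is C3, which carries a methyl group, a double bond to N9 and a single bond to O5. O5 links C3 to C2, and C2 is a carbon of an unsubstituted phenyl ring, bonded to O5 and to its two ring neighbours, with no hydrogen of its own. N9 has two partners on this side: C3 and a second aryl ring, a phenyl ring with a fluorine meta to N9.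

The right side is an amide, an isomer of the left side. Here N9 has three partners: C3, C2 and the fluorinated ring. O5 has one partner, C3, and C3 with its methyl group makes up an acetyl group on N9.

O5 and N9 are both bonded to C3, so C2 passes from O5 to N9, between two atoms that share one neighbour, and the unsubstituted ring goes with it. O5-C3 rises to a double bond, and C3-N9 drops to a single bond. Neither side bears a formal charge.

All energies are electronic energies in the gas phase; both levels are run on one set of geometries, from B3LYP-D3(BJ)/def2-SVP; by reaction energy is meant the difference between the reactant and the product, each at its lowest located minimum. For this step the calculation gives a reaction energy of -15.9 kcal/mol at B3LYP-D3(BJ)/def2-SVP and of -14.3 kcal/mol at ωB97M-V/def2-TZVP: a shift of +1.6 kcal/mol. In this class, with 151 steps counted, the shift has its median at +1.2 kcal/mol; 0.0 kcal/mol to +2.1 kcal/mol holds eight of ten; among those counted, this step lies inside that span. On a further step of the class, add 1.2 kcal/mol to its reaction energy at B3LYP-D3(BJ)/def2-SVP to estimate the one at ωB97M-V/def2-TZVP; the margin is 1.2 kcal/mol (how far the span above reaches from its median); what the margin covers is the shift's spread among the counted steps, not the error of either level. On this step: -15.9 kcal/mol plus 1.2 kcal/mol gives -14.7 kcal/mol; the calculation at ωB97M-V/def2-TZVP has -14.3 kcal/mol, 0.4 kcal/mol away, inside the margin.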